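`C[C@@H]1[C@@H](C(=O)N(C)C)[C@H:8]2[N:3]=[N:1][C@@H:6]1[CH:2]=[N:9]2`

A: Start with the drawing. C8 is bonded to N3, to N9 and to the carbon that carries the dimethylamide group. C6 is bonded to N1, to C2 and to the carbon that carries the methyl group. N1 and N3 share a double bond and bridge C6 and C8, while C2 and N9 share a double bond of their own.

B: What does the step do to them?

A: As drawn, it runs `C[C@@H]1[C@@H](C(=O)N(C)C)[C@H:8]2[N:3]=[N:1][C@@H:6]1[CH:2]=[N:9]2>>C[C@@H]1[C@@H](C(=O)N(C)C)[CH:8]=[N:9][CH:2]=[CH:6]1.[N:1]#[N:3]`. As drawn, from left to right, this step is a retro-Diels-Alder loss of dinitrogen from the bicyclic adduct of an azine and an alkene. C6-N1 and N3-C8 break, and N1 and N3 leave as dinitrogen. C8-N9 rises to a double bond, C6-C2 rises to a double bond, and N9-C2 drops to a single bond.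

B: What would one have expected from these structures alone?

A: The forecaster reasoned that the lone pair on N9 could ease electron deficiency at C8 as N3-C8 stretches. It expected less help at C6, since the double bond at C2 would have to shift rather than simply extend. N3-C8 should therefore stretch ahead of C6-N1.

B: And the position of the transition state?

A: The forecaster reasoned that the triple bond of the leaving dinitrogen and the conjugation gained in the ring would drive the step hard. It expected an early transition state for that reason.

B: The barrier and the shape of the path?

A: The forecaster reasoned from the structures to a figure for the barrier. It expected no intermediate and a path in one stage.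

B: Now the calculation. How are its numbers to be read?

A: Energies are given in electronic energy at B3LYP-D3(BJ)/def2-SVP in the gas phase, unless something else is named, and a barrier is counted from the minimum at the reactant end of the path. The bond orders are of Wiberg's kind, in the IAO basis.

B: Where do C6-N1 and N3-C8 stand at the opening of the stretch?

A: At 2% of the stretch of the path in which the bonds change the electronic energy at B3LYP-D3(BJ)/def2-SVP in the gas phase is 1.8 kcal/mol above the minimum at the reactant end of the path, with C6-N1 at 1.59 Å (bond order 0.86), N3-C8 at 1.57 Å (0.87).

B: Where does the transition state lie?

A: The transition state comes at 27% of the stretch of the path in which the bonds change. The blind forecast that the transition state would be early holds: judged by how far the bond changes have come at the transition state, 39% on average (under 40% early, over 60% late), the transition state is early; the per cent of the stretch says where it lies on the way, which is another measure.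

B: How high is the barrier?

A: The calculation gives a barrier in electronic energy above the minimum at the reactant end of the path at ωB97M-V/def2-TZVP//B3LYP-D3(BJ)/def2-SVP in the gas phase that comes to 11.0 kcal/mol. The path itself shows a barrier in electronic energy above the minimum at the reactant end of the path at B3LYP-D3(BJ)/def2-SVP in the gas phase that comes to 7.6 kcal/mol. The blind forecast of 18.0 kcal/mol for the barrier in electronic energy above the minimum at the reactant end of the path at B3LYP-D3(BJ)/def2-SVP in the gas phase lies 10.4 kcal/mol over the calculated value.

B: Do C6-N1 and N3-C8 change together or one after the other?

A: The blind forecast that N3-C8 would change before C6-N1 along the path does not hold: along the path C6-N1 and N3-C8 change together. At the transition state, C6-N1 and N3-C8 are about equally far along. C6-N1 is half changed at 33% of the stretch of the path in which the bonds change, and N3-C8 is half changed at 35% of that stretch.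

B: And the shape of the path?

A: The blind forecast that the path would run in one stage holds: the path has a single stage.

B: Where do C6-N1 and N3-C8 stand deep in the stretch?

A: At 95% of the stretch of the path in which the bonds change the electronic energy at B3LYP-D3(BJ)/def2-SVP in the gas phase is 20.2 kcal/mol below the minimum at the reactant end of the path, with C6-N1 at 2.51 Å (bond order 0.05), N3-C8 at 2.47 Å (0.06). At 95% of that stretch the path is not yet at its end: the energy there lies 13.4 kcal/mol above the minimum at the product end of the path. Overall the step has a -33.6 kcal/mol reaction energy in electronic energy between the minima at the two ends of the path at B3LYP-D3(BJ)/def2-SVP in the gas phase.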